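`C[Si](C)(C)O[C:1](=[CH2:4])[CH2:6][O:9][C:8](C)=[S:2]`

A trimethylsilyloxy group sits on C1 and a methyl group on C8 in the step drawn as `C[Si](C)(C)O[C:1](=[CH2:4])[CH2:6][O:9][C:8](C)=[S:2]>>C[Si](C)(C)O[C:1]([CH2:4][S:2][C:8](C)=[O:9])=[CH2:6]`. The step drawn here, read from left to right, is a [3,3] rearrangement of an O-allylic thiono compound to the S-allylic thiolo compound, drawn as one step. The molecule on the left joins two parts through the oxygen O9. One part is a silyl enol ether: C1 bears the silyloxy oxygen, is double-bonded to the methylene carbon C4 and is singly bonded to the methylene carbon C6. C4, C1 and C6 make up a three-carbon chain with C1 at its centre. The other part is a thionoacetate: O9 links C6 to C8, and C8 is double-bonded to the sulfur S2. The molecule on the right is an isomer, a thioacetate in which the sulfur S2 links C8 to C4 and the oxygen O9 is the carbonyl oxygen on C8. Its silyl enol ether has C1 double-bonded to C6, a methylene end. The new bond on the product side is S2-C4, and O9-C6 is gone. C8-O9 rises to a double bond and S2-C8 drops to a single bond. In the chain, C1-C4 drops to a single bond and C6-C1 rises to a double bond. Electronic energies in the gas phase are used throughout; the geometries come from B3LYP-D3(BJ)/def2-SVP and stay the same at both levels; reaction energies are differences between the reactant and the product, each at its lowest located minimum. From M06-2X/def2-TZVP to ωB97M-V/def2-TZVP this step's reaction energy goes from -13.1 kcal/mol to -14.3 kcal/mol, a shift of -1.2 kcal/mol. Over 344 counted steps of this class, the same change of level shifts the reaction energy by -1.4 kcal/mol in the median, by -1.8 kcal/mol to -1.1 kcal/mol in eight of ten; this step, one of those counted, lies inside that span. Given a further step of the class, take 1.4 kcal/mol off the value at M06-2X/def2-TZVP, and the result estimates that step's reaction energy at ωB97M-V/def2-TZVP, usually to within 0.4 kcal/mol, that span's farthest reach from its median; such a margin covers the move from one level to the other and says nothing of the error left at the second. Worked on this step, -13.1 kcal/mol less 1.4 kcal/mol makes -14.5 kcal/mol; the value computed at ωB97M-V/def2-TZVP is -14.3 kcal/mol, 0.2 kcal/mol away, inside the margin.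

How often such an estimate holds was counted on some computed cases of the class; for further cases it may hold less often.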